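Start with what hangs on the reacting atoms. In `N#CC[N:1]=[N+:3]=[N-:9]`, azidoacetonitrile, N1 carries a cyanomethyl group: one methylene carbon with the cyano group on it. N3 is the middle atom of the three-nitrogen chain and has the formal plus charge. N9 is the terminal nitrogen, with the formal minus charge and no substituent. The other molecule, `CO[C:5](C)=[CH2:6]`, is propene with a methoxy group on its central carbon. C5 bears that methoxy group and a methyl group, and has no hydrogen. C6 is the methylene end of the double bond, with two hydrogens and no other substituent.

The whole change as drawn is `N#CC[N:1]=[N+:3]=[N-:9].CO[C:5](C)=[CH2:6]>>CO[C@:5]1(C)[N:9]=[N:3][N:1](CC#N)[CH2:6]1`. The nitrogen chain and the carbon-carbon double bond join end to end in one step: N1-C6 forms, N9-C5 forms, and N1-N3 and C6-C5 each drop to a single bond. N3 and N9 are joined by a double bond in the drawn product, as they are in the drawn chain.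

The product, `CO[C@@:5]1(C)[CH2:6][N:1](CC#N)[N:3]=[N:9]1`, is a neutral five-membered ring. Going round it, the atoms are C5, N9, N3, N1 and C6, and then back to C5. C5 is now a ring carbon bonded to N9 and C6. It still carries the methoxy and methyl groups, and it is the one stereocentre in the drawing. C6 is a ring methylene between C5 and N1. The cyanomethyl group stays on N1, now a ring nitrogen bonded to N3 and C6, with the cyano group untouched. N3 and N9 still carry no substituent, and the formal charges of the chain are gone.

As drawn, this reaction is a 1,3-dipolar cycloaddition of an azide to an alkene; a card of that class is counted over 46 such reactions that we have computed ourselves, each with a path that joins its two ends; all of them are computed here along the path that bonds the substituted carbon of the alkene to the terminal nitrogen of the azide, and pair an azide with a 1,1-disubstituted alkene. The level is ωB97M-V/def2-TZVP//B3LYP-D3(BJ)/def2-SVP in the gas phase, the energies are electronic, and a barrier counts from the separated molecules. The card's barriers have a median of 19.2 kcal/mol; eight of ten lie between 15.7 kcal/mol and 22.0 kcal/mol. The card's test on itself: each member is left out in turn and given the median of the others; the mean absolute error is 2.5 kcal/mol, and 33% of the estimates lie within two kcal/mol. Made without this reaction, the estimate is 19.2 kcal/mol. The calculation gives a barrier of 25.4 kcal/mol. That lies over the upper end of the span of the card's middle eight tenths. The estimate is 6.2 kcal/mol too low; this miss is larger than the card's mean error, 2.5 kcal/mol. At the saddle point, for N1-C6 eight of ten of the card's reactions have 2.02 Å to 2.18 Å, the card estimates 2.12 Å, and the calculation gives 2.15 Å; for N9-C5 eight of ten of the card's reactions have 2.14 Å to 2.28 Å, the card estimates 2.18 Å, and the calculation gives 2.24 Å. Judged by how far the bond changes have come, the transition state is early.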